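Look at the step on the board with me, and read it from left to right: `CC(C)/[CH:3]=[S+:1]/[O-:8].c1csc([CH:7]=[CH2:5])c1>>CC(C)[C@@H:3]1[S:1][O:8][CH2:5][C@@H:7]1c1cccs1`. The forecaster reasoned that the substituents would decide how uneven the two new bonds would be. The step drawn here, read from left to right, is a 1,3-dipolar cycloaddition of a sulfine (a thiocarbonyl oxide) to an alkene. Partner A is `CC(C)/[CH:3]=[S+:1]/[O-:8]`, which bears S1, C3 and O8, and partner B is `[CH2:5]=[CH:7]c1cccs1`, which bears C5 and C7.

Now read the structures as drawn. C3 carries the isopropyl group and is bonded to S1, S1 is bonded to O8, C7 carries the thienyl ring, and C5 is the methylene end of the alkene. Two bonds form, C3-C7 and O8-C5, and the product holds a ring of five atoms: C3, S1, O8, C5 and C7.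

Where did that first thought lead? The forecaster argued that the thienyl ring on C7 would take up whatever charge or spin built there as the alkene pi bond broke. It reasoned that the oxygen-carbon bond should therefore run ahead of the carbon-carbon bond. The forecaster expected C5 to be the more exposed end of the alkene and oxygen to be the nucleophilic end of the dipole. It expected C3 to lag, since the isopropyl group would discourage a tight approach to C7. From this the forecaster concluded that O8-C5 should be considerably more developed than C3-C7 at the saddle point.

And the look of that saddle point? The forecaster judged that the pi bonds would be only partly disrupted and the ring would still be far from closed, so the geometry should be central. How high should the pass be? The forecaster expected the barrier from the complex of the two partners to be that of a polarised dipole meeting a conjugated but unactivated alkene.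

Now turn to the calculation. What kind of path does it find? Along the path the bonds change in one stage, and the saddle point has a single imaginary frequency of 441i cm-1. The transition state is endo, and its reacting atoms form a ring of five atoms.

Start with the carbon-carbon bond. The optimised structure has C3-C7 at 2.34 Å at the transition state. The forecast of 2.50 Å for C3-C7 was 0.16 Å too long. Now take the oxygen-carbon bond: the saddle point shows O8-C5 at 1.96 Å. The forecast of 2.02 Å for O8-C5 was 0.06 Å too long, which counts as a hit. You can compare those distances with C3-C7 at 1.56 Å at the product end of the path and O8-C5 at 1.43 Å. What does the motion over the saddle point look like? Of the stretching of the two forming bonds in the imaginary mode, C3-C7 makes up 43%, and of the stretching of the two forming bonds in the imaginary mode, O8-C5 makes up 57%.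

One convention comes in here. The bond orders are of Wiberg's kind, in the IAO basis and the charges are IAO charges, at B3LYP-D3(BJ)/def2-SVP. How far have the new bonds come? You find C3-C7 with a bond order of 0.32 at the transition state and O8-C5 with a bond order of 0.44. The bonds already present in the partners stand at C3-S1 with a bond order of 1.33, C7-C5 with a bond order of 1.41 and S1-O8 with a bond order of 1.09. Measured against the whole path, C3-C7 has made 33% of its change in bond order, and O8-C5 has made 45% of its change in bond order. On average the two forming bonds stand at 39% of their change in bond order, alongside a synchronicity of 0.85 at the transition state. What kind of saddle point is this, then? The blind forecast that the transition state would be central does not hold: the saddle point is early.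

Next, the flow of charge between the molecules. Partner A has taken up 0.05 e of charge at the transition state, and partner B has given up 0.05 e of charge at the transition state. Look at the oxygen as well: you have a charge of -0.80 e on O8 at the reactant end of the path beside a charge of -0.67 e on O8 at the transition state. The methylene end shows a charge of -0.29 e on C5 at the reactant end of the path beside a charge of -0.15 e on C5 at the transition state.

Now to the energies, and you need their convention first: unless something else is named, an energy here is an electronic energy at ωB97M-V/def2-TZVP on geometries from B3LYP-D3(BJ)/def2-SVP in the gas phase, and a barrier is counted from the complex of the two partners. What does it cost to bend the two molecules into their saddle-point shapes? The electronic distortion energy of partner A at B3LYP-D3(BJ)/def2-SVP in the gas phase, 13.7 kcal/mol, is larger than that of partner B, 9.8 kcal/mol. Set against that cost stands an electronic interaction energy of -17.3 kcal/mol between the two distorted partners at the transition state at B3LYP-D3(BJ)/def2-SVP in the gas phase. And the far end of the path? This step carries a -23.4 kcal/mol reaction energy in electronic energy between the minima at the two ends of the path at ωB97M-V/def2-TZVP//B3LYP-D3(BJ)/def2-SVP in the gas phase. So how high is the pass itself? In the calculation, on the geometries optimised at B3LYP-D3(BJ)/def2-SVP, the saddle point's and those of the minima on both sides, the barrier in electronic energy above the complex of the two partners in the gas phase comes to 15.7 kcal/mol at B3LYP-D3(BJ)/def2-SVP, 19.0 kcal/mol at B3LYP/6-31G(d), 18.0 kcal/mol at M06-2X/6-311+G(d,p), 20.5 kcal/mol at ωB97X-D/6-311+G(d,p) and 23.9 kcal/mol at ωB97M-V/def2-TZVP. The blind forecast of 18.0 kcal/mol for the barrier in electronic energy above the complex of the two partners at ωB97M-V/def2-TZVP//B3LYP-D3(BJ)/def2-SVP in the gas phase was 5.9 kcal/mol too low.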